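Notes to self on the insertion step `C[CH:5](C)C.[H]/N=[C-:7]/[NH+:3]=[N:8]\C>>[H]/N=[C:7](/[NH:3][NH:8]C)[C:5](C)(C)C`. Start from what the drawings show. In `C[CH:5](C)C` the reacting carbon C5 carries three methyl groups and the single hydrogen H5. In `[H]/N=[C-:7]/[NH+:3]=[N:8]\C` the carbon C7 bears a formal negative charge and sits between an imine nitrogen with its own hydrogen and N3, which bears the formal positive charge and one hydrogen. N3 is drawn with a double bond to N8, and N8 carries a methyl group.

Now the product, `[H]/N=[C:7](/[NH:3][NH:8]C)[C:5](C)(C)C`. C7 has picked up the whole tert-butyl unit, so C5-C7 forms. H5 has left its carbon and ended on the methyl-bearing nitrogen: C5-H5 breaks, N8-H5 forms. N3-N8 drops to a single bond, and both formal charges are gone. The imine nitrogen on C7 keeps its double bond and its hydrogen on both sides of the arrow. The two molecules end as a single one.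

The saddle point and the minima on both sides of it were optimised at B3LYP-D3(BJ)/def2-SVP in the gas phase; every other level is a single point on those structures. What is open: how high is the climb for this step, and how much does the number depend on which level evaluates it? And what does the dispersion term alone do?

Convention for everything below: energies are given in electronic energy at B3LYP-D3(BJ)/def2-SVP in the gas phase, unless something else is named, and a barrier is counted from the separated molecules.

Shifts come ahead of the absolute values. For the dispersion term, comparing with and without the correction, at B3LYP-D3(BJ)/def2-SVP, in electronic energy, the D3(BJ) dispersion term lowers the barrier, counted from the separated molecules, by 7.7 kcal/mol. Next the change of level away from the geometry's own: going from B3LYP-D3(BJ)/def2-SVP to M06-2X/def2-TZVP//B3LYP-D3(BJ)/def2-SVP, in electronic energy in the gas phase, raises the barrier, counted from the separated molecules, by 1.8 kcal/mol. For the remaining level, going from B3LYP-D3(BJ)/def2-SVP to ωB97M-V/def2-TZVP//B3LYP-D3(BJ)/def2-SVP, in electronic energy in the gas phase, raises the barrier, counted from the separated molecules, by 2.2 kcal/mol.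

Then the barriers themselves, worth having side by side when I come back to this page: keeping the structures of the saddle point and of the minima on both sides as B3LYP-D3(BJ)/def2-SVP gave them, the barrier in electronic energy above the separated molecules in the gas phase is 25.0 kcal/mol at B3LYP-D3(BJ)/def2-SVP, 32.7 kcal/mol at B3LYP/def2-SVP, 26.8 kcal/mol at M06-2X/def2-TZVP and 27.2 kcal/mol at ωB97M-V/def2-TZVP.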